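What did the forecaster have to go on? Two drawn molecules, the product, the list of bonds that change, and the shape asked for: an endo approach with the ester carbonyl s-cis to the reacting double bond beside it. What it lacked was every computed length, bond order and energy.

The structures themselves say this. Partner A is `[CH2:9]=[CH:8]/[CH:1]=[CH:2]/Cl`, which bears C1, C2, C8 and C9, and partner B is `[CH2:7]=[C:6](Cl)C(=O)OC`, which bears C6 and C7. C2 carries a chlorine, and C9 is the methylene end of the same chain. C6 carries a chlorine and the ester group, and C7 is a methylene end. In the product C9-C6 is a new bond and C2-C7 is a new bond, so a ring of six atoms closes.

Which of the two contacts would be the tighter one? The forecaster reasoned that the ester group makes C7 the reactive end of its double bond. It thought that the chlorine on C2 pushes density toward C9, so that the natural pairing would have joined C9 to C7. The forecaster argued that the path in question pairs the ends the other way round. It therefore expected C2-C7 to be the shorter contact at the saddle point, and it expected C9-C6 to stay longer because C6 is shielded by its two groups and poorly paired with C9.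

How high would the climb be? The forecaster reasoned from the usual free-energy cost of bringing two molecules together and added a penalty for the mismatched pairing and for the shielded C6. With one bond still long, it expected the transition state to lie on the early side of the path.

Now the geometry of the saddle point. In the optimised structure the six reacting atoms form one ring, with a C9-C6 distance of 2.42 Å at the transition state. For this contact, the forecast of 2.50 Å for C9-C6 is 0.08 Å longer than the calculated value and counts as a hit.

The other contact comes next, and the same structure has a C2-C7 distance of 2.09 Å. The forecast of 2.15 Å for C2-C7 is 0.06 Å longer than the calculated value and counts as a hit.

How far have the bonds come at that point? A convention is needed for the answer: bond orders are Wiberg bond orders in the IAO basis and charges are IAO charges, at B3LYP-D3(BJ)/def2-SVP. By that count, C9-C6 stands at 26% of its change in bond order at the transition state, and C2-C7 stands at 44% of its change in bond order. Over the pair, the two forming bonds have made 35% of their change in bond order on average. On the position of the saddle point along the path, the blind forecast that the transition state would be early holds: this is an early transition state.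

What remains is the height. For the energies, the level is ωB97M-V/def2-TZVP//B3LYP-D3(BJ)/def2-SVP in the gas phase and the energies are given in free energy (low modes after Grimme, 1 M), unless something else is named; a barrier is counted from the separated molecules. The calculation arrives at a barrier of 31.6 kcal/mol in free energy (low modes after Grimme, 1 M) above the separated molecules at ωB97M-V/def2-TZVP//B3LYP-D3(BJ)/def2-SVP in the gas phase. As to this height, the blind forecast of 30.0 kcal/mol for the barrier in free energy (low modes after Grimme, 1 M) above the separated molecules at ωB97M-V/def2-TZVP//B3LYP-D3(BJ)/def2-SVP in the gas phase lies 1.6 kcal/mol under the calculated value and counts as a hit.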